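`FC(F)(F)[CH:6]=[CH2:8].C1CCC([C:3](=[O:2])[O:4][OH:10])C1>>FC(F)(F)[C@H:6]1[CH2:8][O:10]1.C1CCC([C:3]([OH:2])=[O:4])C1`

`FC(F)(F)[CH:6]=[CH2:8].Fc1cc(F)cc([C:3](=[O:2])[O:4][OH:10])c1>>FC(F)(F)[C@H:6]1[CH2:8][O:10]1.Fc1cc(F)cc([C:3]([OH:2])=[O:4])c1`

As drawn, from left to right, either reaction is an epoxidation of an alkene by a peracid (the Prilezhaev reaction).

The single change between the two structures is the group on C3, the carbonyl carbon of the peracid: the cyclopentyl member carries a cyclopentyl group there, and the 3,5-difluorophenyl member carries a benzene ring with a fluorine atom at each of the two positions meta to C3. The alkene is identical in both reactions: a carbon-carbon double bond, C8-C6, with a trifluoromethyl group on C6 and a methylene end at C8. In each peracid, C3 bears the carbonyl oxygen O2 and the peroxy oxygen O4; O4 is bonded to O10, and O10 carries H10. The bond changes are the same for both members. The O10-O4 bond breaks, C8-O10 forms, C6-O10 forms, and C8-C6 drops to a single bond. The O10-H10 bond breaks and H10-O2 forms. C3-O2 drops to a single bond, and O4-C3 rises to a double bond. The varied group stays attached to C3, an atom whose bonds to O2 and O4 change, and the bond joining the group to C3 is itself untouched. One product is the same for both members: an epoxide, a three-membered ring of two carbons and one oxygen, with a trifluoromethyl group on one ring carbon. The other product is a carboxylic acid that keeps the varied group, with O4 as its carbonyl oxygen and the former H10 on O2.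

The two barriers have the same kind of zero: the separated molecules; the geometries come from B3LYP-D3(BJ)/def2-SVP for both levels; the barriers are given in electronic energy, in the gas phase; which barrier is the lower is said only for gaps over 1.0 kcal/mol. At B3LYP-D3(BJ)/def2-SVP the barrier is 18.6 kcal/mol for the cyclopentyl member and 17.0 kcal/mol for the 3,5-difluorophenyl member; between the two lies a gap of 1.6 kcal/mol, the 3,5-difluorophenyl member being the lower. The cyclopentyl member's barrier stands at 31.2 kcal/mol and the 3,5-difluorophenyl member's at 28.1 kcal/mol at ωB97M-V/def2-TZVP: the two lie 3.1 kcal/mol apart, and the 3,5-difluorophenyl member has the lower barrier. The barriers move by +12.6 kcal/mol for the cyclopentyl member and by +11.1 kcal/mol for the 3,5-difluorophenyl member between B3LYP-D3(BJ)/def2-SVP and ωB97M-V/def2-TZVP; with its sign, as the 3,5-difluorophenyl member's barrier less the cyclopentyl member's, the gap reads -1.6 kcal/mol and then -3.1 kcal/mol: a move of 1.5 kcal/mol. Among 474 counted pairs that 397 reactions of the class form, 11.5 kcal/mol is the median size of a barrier's move and 0.7 kcal/mol that of a gap's; eight of ten gaps move by 1.3 kcal/mol or less; of the 354 pairs whose gap is called at B3LYP-D3(BJ)/def2-SVP, the order at ωB97M-V/def2-TZVP is the same in 334, the reverse in 2 and too close to call in 18; the class's count takes in this pair too. As for a further pair of this class, carry the gap over from B3LYP-D3(BJ)/def2-SVP to ωB97M-V/def2-TZVP unchanged and allow 1.3 kcal/mol, which covers eight cases of ten; against a gap's 0.7 kcal/mol, a barrier's own median move is 11.5 kcal/mol: twice as much or more; what is counted is what the change of level does to a pair's gap, not the error of either level. Worked on this pair: a move of 1.5 kcal/mol, beyond the allowance of 1.3 kcal/mol; and the order stands: the lower barrier is the 3,5-difluorophenyl member's at B3LYP-D3(BJ)/def2-SVP and at ωB97M-V/def2-TZVP.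

How often such an estimate holds was counted on some computed cases of the class; for further cases it may hold less often.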